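In `C=[C:7]=[C:2]=C.C[C:3](=O)[NH2:1]>>C=[C:7]([C:2](=C)[NH2:1])[C:3](C)=O`, the bonds to be made are C3-C7 and N1-C2, and the bond to be broken is C3-N1. The bonds that change in this step: a carbon-carbon bond forms, a carbon-nitrogen bond forms, a carbon-nitrogen bond breaks and a carbon-carbon double bond becomes a single bond; the members of its class, steps that start from two molecules, drawn from a public data set and recomputed here, share this pattern. The class takes in which changing bonds share an atom and leaves out all else in a structure; in size the members go up to 10 non-hydrogen atoms.

One molecule is butatriene, a straight chain of four carbons joined by three double bonds in a row, with a methylene group at each end. C7 and C2 are its two inner carbons, and neither carries a hydrogen. C7 is double-bonded to C2 and to one methylene carbon, and C2 is double-bonded to C7 and to the other, so C2-C7 is the middle double bond of the chain. The other molecule is acetamide, a small primary amide. Its carbonyl carbon C3 bears a methyl group, a double-bonded oxygen and the nitrogen N1, and N1 carries two hydrogens. At the saddle point, C3, N1, C2 and C7 form a ring of four atoms. The amide comes apart at C3-N1, and C2-C7 drops to a single bond. Both molecules end up in one open-chain product. In it, C7 bears the acetyl group through the new bond C3-C7, which makes C3 a ketone carbon. C2 bears the amino group through the new bond N1-C2, which makes N1 an enamine nitrogen.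

Counted from the separated molecules: electronic energies, gas phase, geometries from B3LYP-D3(BJ)/def2-SVP throughout. This step's barrier is 56.0 kcal/mol at M06-2X/def2-TZVP and 54.0 kcal/mol at ωB97M-V/def2-TZVP: it moves by -2.0 kcal/mol. Its class, 217 steps computed alike, has a median of -0.9 kcal/mol for that change, with eight of ten from -2.0 kcal/mol to +0.2 kcal/mol: this step lies at the lower edge of that span. A median move of -0.9 kcal/mol is less than the scatter around it: the allowance counts for more than the median; what carries over to a next step computed alike is the barrier at M06-2X/def2-TZVP plus the class's median, with an allowance of 1.1 kcal/mol, as an estimate of the barrier at ωB97M-V/def2-TZVP: eight of ten or more of the counted steps lay inside. If nothing is added, this step's barrier at M06-2X/def2-TZVP is 2.0 kcal/mol off the one at ωB97M-V/def2-TZVP; adding the median gives 55.1 kcal/mol and leaves 1.1 kcal/mol: within the allowance. This step is one of the 217 steps counted.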